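What the forecaster had in hand was a pair of drawings and a list of two bonds. The reactant is `CN(C)CC#N`, with labels `C[N:3](C)[CH2:6]C#N`: an amine nitrogen N3 bearing two methyl groups and joined directly to the carbon C6, which carries a cyano group and the hydrogen H6. The product is `C[NH+:3](C)[CH-:6]C#N`, drawn with a positive formal charge on N3 and a negative one on C6. In this step N3-H6 forms and C6-H6 breaks, and the three reacting atoms make up a ring of three at the transition state.

From these structures the forecaster reasoned toward the barrier along two lines. One would expect a hydrogen bridging two directly bonded atoms to be costly, the argument ran, because it should be unable to approach the nitrogen lone pair from a good direction while still keeping part of its bond to carbon. The charge-separated product, with no medium to screen it, should also lie high, although the cyano group was expected to take up some of the developing negative charge on the carbon and the methyl groups to make the nitrogen somewhat more basic. The barrier was expected to lie above the product. From the expected energy cost of the product and the constrained geometry, the forecaster then expected a transition state resembling the product: the breaking bond should be stretched substantially beyond an ordinary carbon-hydrogen distance, and the forming bond should be fairly short, though longer than in a relaxed ammonium centre.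

The calculation was carried out at B3LYP-D3(BJ)/def2-SVP in the gas phase. On the form of the path at this level, the path runs in one stage. The geometry of the saddle point has N3-H6 at 1.18 Å and C6-H6 at 1.38 Å at the transition state; for reference, the ends of the path show C6-H6 measuring 1.10 Å at the reactant end of the path and N3-H6 measuring 1.03 Å at the product end of the path. The bond orders give a second view of the same point: N3-H6 has come 57% of the way from its reactant to its product Wiberg bond order at the transition state, and C6-H6 has come 61% of the way from its reactant to its product Wiberg bond order. This level also assigns a synchronicity of 0.96 at the transition state. The charges at the carbon are an IAO charge of -0.16 e on C6 at the reactant end of the path and an IAO charge of -0.40 e on C6 at the transition state. For the energy, this level gives a barrier of 65.0 kcal/mol in electronic energy above the minimum at the reactant end of the path, and for the whole step a reaction energy of 40.3 kcal/mol in electronic energy.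

The guesses can now be taken one by one. On the forming bond, the blind forecast of 1.28 Å for N3-H6 at the transition state came out 0.10 Å too long, which counts as a hit. On the breaking bond, the forecast of 1.45 Å for C6-H6 came out 0.07 Å too long, which counts as a hit. On the character of the saddle point, the blind forecast that the transition state would be late does not hold: this is a central transition state. On the energy, the blind forecast of 52.0 kcal/mol for the barrier in electronic energy above the minimum at the reactant end of the path came out 13.0 kcal/mol too low.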